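`O=[C:5]1[C@H:7]2[C@@H](Oc3ccccc3)C[C@H:6]([CH:2]=[CH:4]2)[O:8]1`

What sits on the reacting atoms? C5 carries the carbonyl oxygen and is bonded to C7 and to the ring oxygen O8. O8 is bonded to C6, so C5 and O8 form a bridge of two atoms between C7 and C6. C7 is also bonded to C4, and C6 to C2, with a double bond between C2 and C4. The carbon next to C7 carries the phenoxy group, and a methylene group links that carbon to C6. The step as drawn is `O=[C:5]1[C@H:7]2[C@@H](Oc3ccccc3)C[C@H:6]([CH:2]=[CH:4]2)[O:8]1>>O=[C:5]=[O:8].c1ccc(O[C@H]2C[CH:6]=[CH:2][CH:4]=[CH:7]2)cc1`. As drawn, from left to right, this step is a retro-Diels-Alder loss of carbon dioxide from the bicyclic adduct of a 2-pyrone and an alkene. Two bonds break, C7-C5 and C6-O8. C7-C4, C2-C6 and C5-O8 each rise to a double bond, and C4-C2 drops to a single bond.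

What should the path look like from these structures alone? The forecaster reasoned that the step would be the reverse of a cycloaddition and would pass through a single pericyclic transition state. The path should then run in one stage, with no intermediate. The forecaster thought the polar bond C6-O8 would stretch more easily than the carbon-carbon bond C7-C5. Partial cleavage of C6-O8 should build allylic stabilization at C6 through the neighbouring double bond. The forecaster expected C6-O8 to lead and C7-C5 to lag. The forecaster argued that both bonds would have to stretch well past their resting lengths before the new pi bonds formed, so the transition state should lie roughly midway and be central. The forecaster also guessed a height for the barrier from this need to stretch both bonds.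

Now to the path itself. The level is B3LYP-D3(BJ)/def2-SVP in the gas phase and the energies are given in electronic energy, unless something else is named; a barrier is counted from the minimum at the reactant end of the path. Throughout, by bond order is meant the Wiberg bond order in the IAO basis. The two bonds to watch are C7-C5 and C6-O8. At 1% of the stretch of the path in which the bonds change the electronic energy at B3LYP-D3(BJ)/def2-SVP in the gas phase is 6.9 kcal/mol above the minimum at the reactant end of the path, with C7-C5 at 1.53 Å (bond order 0.91), C6-O8 at 1.61 Å (0.82).

How many stages does the path have? The blind forecast that the path would run in one stage holds: the path runs in one stage.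

Where does the transition state lie? The transition state comes at 51% of the stretch of the path in which the bonds change. The atoms to look at there are C7, C5, C6 and O8. At 51% of the stretch of the path in which the bonds change the electronic energy at B3LYP-D3(BJ)/def2-SVP in the gas phase is 31.9 kcal/mol above the minimum at the reactant end of the path, with C7-C5 at 1.80 Å (bond order 0.58), C6-O8 at 2.17 Å (0.28). The blind forecast that the transition state would be central holds: judged by how far the bond changes have come at the transition state, 53% on average (under 40% early, over 60% late), the transition state is central; the per cent of the stretch says where it lies on the way, which is another measure.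

Do C6-O8 and C7-C5 change together or one after the other? The blind forecast that C6-O8 would change before C7-C5 along the path holds: along the path C6-O8 changes before C7-C5. C6-O8 is half changed at 39% of the stretch of the path in which the bonds change, and C7-C5 is half changed at 58% of that stretch.

How high is the barrier? The calculation gives a barrier in electronic energy above the minimum at the reactant end of the path at ωB97M-V/def2-TZVP//B3LYP-D3(BJ)/def2-SVP in the gas phase that comes to 38.8 kcal/mol. Beside it stands a barrier in electronic energy above the minimum at the reactant end of the path at B3LYP-D3(BJ)/def2-SVP in the gas phase that comes to 31.9 kcal/mol. The blind forecast of 31.0 kcal/mol for the barrier in electronic energy above the minimum at the reactant end of the path at B3LYP-D3(BJ)/def2-SVP in the gas phase lies 0.9 kcal/mol under the calculated value and counts as a hit.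

And further along, what has become of C7-C5 and C6-O8? At 96% of the stretch of the path in which the bonds change the electronic energy at B3LYP-D3(BJ)/def2-SVP in the gas phase is 11.2 kcal/mol above the minimum at the reactant end of the path, with C7-C5 at 2.34 Å (bond order 0.09), C6-O8 at 2.47 Å (0.02). At 96% of that stretch the path is not yet at its end: the energy there lies 20.6 kcal/mol above the minimum at the product end of the path. The step has a reaction energy of -9.4 kcal/mol in electronic energy between the minima at the two ends of the path at B3LYP-D3(BJ)/def2-SVP in the gas phase.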